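In `CC(=O)O[C@@H:3]1[CH2:8][CH:9]=[N:5]1>>CC(=O)O/[CH:3]=[N:5]\[CH:9]=[CH2:8]`, C8-C3 breaks, and this is the one connection between atoms that has to go; no connection forms between atoms that were apart. The other three ring bonds stay in place and change their order. C8-C9 rises to a double bond. N5-C3 rises to a double bond. C9-N5 drops to a single bond. The drawn reactant holds a four-membered ring of C3, C8, C9 and N5. The drawn product is an open chain in which N5 links C3 to C9 and C8 is a methylene end. The acetyloxy group stays on C3 on both sides. As drawn, from left to right, this step is a four-electron ring opening of a 1-azetine.

The saddle point and the minima on both sides were optimised at B3LYP-D3(BJ)/def2-SVP in gas phase, and every other level here is a single point on those structures. How high does the saddle point stand above the ring? What energy separates the two sides? How far do these numbers differ from level to level?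

Throughout, energies are given in electronic energy at B3LYP-D3(BJ)/def2-SVP in the gas phase, unless something else is named, and a barrier is counted from the reactant at its lowest located minimum. The path from the ring to the saddle point has a barrier in electronic energy above the reactant at its lowest located minimum at B3LYP-D3(BJ)/def2-SVP in the gas phase that comes to 39.4 kcal/mol. Between the ring and the open chain the calculation places a -14.0 kcal/mol reaction energy in electronic energy between the separate, relaxed molecules of the two sides at B3LYP-D3(BJ)/def2-SVP in the gas phase.

The next level keeps the same basis set, and its single points yield a barrier in electronic energy above the reactant at its lowest located minimum at B3LYP/def2-SVP//B3LYP-D3(BJ)/def2-SVP in the gas phase that comes to 40.0 kcal/mol. For the two sides of the step, the same single points give a -14.3 kcal/mol reaction energy in electronic energy between the separate, relaxed molecules of the two sides at B3LYP/def2-SVP//B3LYP-D3(BJ)/def2-SVP in the gas phase. In electronic energy in the gas phase, the change from B3LYP-D3(BJ)/def2-SVP to B3LYP/def2-SVP//B3LYP-D3(BJ)/def2-SVP moves the barrier, counted from the reactant at its lowest located minimum, by 0.6 kcal/mol, which counts as about the same.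

Three levels remain, all sharing one basis set, each with a functional of its own. The first of the three yields a barrier in electronic energy above the reactant at its lowest located minimum at M06-2X/def2-TZVP//B3LYP-D3(BJ)/def2-SVP in the gas phase that comes to 42.1 kcal/mol. The ring and the chain stand, on the same single points, at a -10.5 kcal/mol reaction energy in electronic energy between the separate, relaxed molecules of the two sides at M06-2X/def2-TZVP//B3LYP-D3(BJ)/def2-SVP in the gas phase. In electronic energy in the gas phase, the change from B3LYP-D3(BJ)/def2-SVP to M06-2X/def2-TZVP//B3LYP-D3(BJ)/def2-SVP raises the barrier, counted from the reactant at its lowest located minimum, by 2.7 kcal/mol.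

The second of the three brings a barrier in electronic energy above the reactant at its lowest located minimum at ωB97M-V/def2-TZVP//B3LYP-D3(BJ)/def2-SVP in the gas phase that comes to 42.5 kcal/mol. Its entry for the two sides is a -8.0 kcal/mol reaction energy in electronic energy between the separate, relaxed molecules of the two sides at ωB97M-V/def2-TZVP//B3LYP-D3(BJ)/def2-SVP in the gas phase. In electronic energy in the gas phase, the change from B3LYP-D3(BJ)/def2-SVP to ωB97M-V/def2-TZVP//B3LYP-D3(BJ)/def2-SVP raises the barrier, counted from the reactant at its lowest located minimum, by 3.1 kcal/mol.

The third completes the series with a barrier in electronic energy above the reactant at its lowest located minimum at ωB97X-D/def2-TZVP//B3LYP-D3(BJ)/def2-SVP in the gas phase that comes to 43.5 kcal/mol. Beside that barrier stands a -8.4 kcal/mol reaction energy in electronic energy between the separate, relaxed molecules of the two sides at ωB97X-D/def2-TZVP//B3LYP-D3(BJ)/def2-SVP in the gas phase. In electronic energy in the gas phase, the change from B3LYP-D3(BJ)/def2-SVP to ωB97X-D/def2-TZVP//B3LYP-D3(BJ)/def2-SVP raises the barrier, counted from the reactant at its lowest located minimum, by 4.1 kcal/mol.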